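Notes to self on this one. Start at the reactant end of the path, with every drawn bond in place: `CC(=S)Oc1ccccc1-c1cccc(Cl)c1`. The whole step as drawn, with labels: `C[C:6](=[S:1])[O:3][c:5]1ccccc1-c1cccc(Cl)c1>>C[C:6]([S:1][c:5]1ccccc1-c1cccc(Cl)c1)=[O:3]`.

Read the left side atom by atom. C6 carries a methyl group, a double bond to S1 and a single bond to O3. O3 links C6 to C5, a carbon of a benzene ring. The ring atom next to C5 bears a second benzene ring, and that second ring carries a chlorine. On the right side C5 is bonded to S1 and its bond to O3 is gone, while C6 stays joined to both S1 and O3. So C5-S1 forms and C5-O3 breaks. In the drawing, O3-C6 rises to a double bond and C6-S1 drops to a single bond. The ring that holds C5 changes its point of attachment, from O3 to S1, and C6 with its methyl group stays where it is in the connectivity.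

As drawn, from left to right, this step is a 1,3 shift of an aryl group from oxygen to sulfur in O-aryl thiono compounds.

Open at this stage: how much energy the path needs at its top, where on the path that top lies, and how far the bond changes have come there. All three are for the calculation to answer.

Convention for these notes: unless something else is named, barriers are counted from the minimum at the reactant end of the path and given in electronic energy, in the gas phase, at B3LYP-D3(BJ)/def2-SVP. Convention for the bonds: the bond orders are of Wiberg's kind, in the IAO basis.

Now walk the path from the reactant end. Keep both eyes on C5 and its two partners, S1 and O3: once 3% of the stretch of the path in which the bonds change lies behind, the electronic energy at B3LYP-D3(BJ)/def2-SVP in the gas phase has come to 16.7 kcal/mol above the minimum at the reactant end of the path; C5-S1 measures 2.60 Å (bond order 0.06), C5-O3 measures 1.46 Å (0.90).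

Where does the transition state lie? In the calculation, the transition state lies at 50% of the stretch of the path in which the bonds change.

How far have the bond changes come at that saddle point? Judged by how far the bond changes have come at the transition state, 54% on average (under 40% early, over 60% late), the transition state is central; the per cent of the stretch says where it lies on the way, which is another measure.

How high is it? The path carries a barrier that comes to 41.8 kcal/mol above the minimum at the reactant end of the path, in electronic energy at B3LYP-D3(BJ)/def2-SVP in the gas phase. Alongside it stands a barrier that comes to 44.3 kcal/mol above the minimum at the reactant end of the path, in electronic energy at ωB97M-V/def2-TZVP//B3LYP-D3(BJ)/def2-SVP in the gas phase.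

Back to the same three atoms, C5, S1 and O3: once 98% of the stretch of the path in which the bonds change lies behind, the electronic energy at B3LYP-D3(BJ)/def2-SVP in the gas phase has come to 16.2 kcal/mol above the minimum at the reactant end of the path; C5-S1 measures 1.99 Å (bond order 0.94), C5-O3 measures 2.28 Å (0.04).

At 98% of that stretch the path is not yet at its end: the energy there lies 25.5 kcal/mol above the minimum at the product end of the path. The calculation gives a reaction energy that comes to -9.3 kcal/mol between the minima at the two ends of the path, in electronic energy at B3LYP-D3(BJ)/def2-SVP in the gas phase.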